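`C[C@@H:3]1[CH2:6][C:2](CC#N)=[N:7]1>>C/[CH:3]=[N:7]/[C:2](CC#N)=[CH2:6]`

`CCOC(=O)[C:2]1=[N:7][C@@H:3](C)[CH2:6]1>>CCOC(=O)[C:2](/[N:7]=[CH:3]/C)=[CH2:6]`

As drawn, from left to right, either reaction is a four-electron ring opening of a 1-azetine.

The two structures differ at one position: the group on C2 is a cyanomethyl group in the cyanomethyl member and an ethoxycarbonyl group in the ethoxycarbonyl member. Each reactant is a four-membered ring of one nitrogen and three carbons, with one double bond inside the ring and a methyl group on one ring carbon. By label, C2 is doubly bonded to N7, and N7 is joined to C3. C3 bears the methyl group and a hydrogen and is joined to the methylene carbon C6, which is bonded to C2. In both reactions the one bond that breaks is C6-C3, and no bond forms between atoms that were unbonded. C6-C2 rises to a double bond, N7-C3 rises to a double bond, and C2-N7 drops to a single bond. The varied group sits on C2, next to C6, which is one end of the bond that breaks. In the cyanomethyl member a methylene carbon stands between C2 and the cyano group; in the ethoxycarbonyl member the carbonyl carbon of the ester is bonded directly to C2. Each product is an open chain: C6 is a terminal methylene on C2, C2 bears the varied group and is bonded to N7, and C3 carries the methyl group.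

At 1.0 kcal/mol or less a gap counts as too close to call; the barriers are given at B3LYP-D3(BJ)/def2-SVP, in the gas phase, all of them; the zero of both barriers is the reactant at its lowest located minimum; no structure is optimised anew for the other kind of energy: geometries and harmonic frequencies are those of B3LYP-D3(BJ)/def2-SVP; a free energy here means 298.15 K and an ideal gas at 1 atm for every molecule. The cyanomethyl member's barrier stands at 32.1 kcal/mol and the ethoxycarbonyl member's at 30.8 kcal/mol in electronic energy, a gap of 1.3 kcal/mol with the ethoxycarbonyl member as the lower. The barriers in free energy are 29.6 kcal/mol for the cyanomethyl member and 28.6 kcal/mol for the ethoxycarbonyl member; with 1.0 kcal/mol between the two, the barriers are too close to call. Between electronic energy and free energy the two barriers move by -2.5 kcal/mol (the cyanomethyl member) and -2.2 kcal/mol (the ethoxycarbonyl member); with its sign, as the ethoxycarbonyl member's barrier less the cyanomethyl member's, the gap reads -1.3 kcal/mol and then -1.0 kcal/mol: a move of 0.3 kcal/mol. Among 399 counted pairs that 336 reactions of the class form, the sizes of the moves have these medians: 1.6 kcal/mol for a barrier, 0.3 kcal/mol for a gap; for eight of ten gaps the move is 0.7 kcal/mol or less; the order that is called in electronic energy, in 266 pairs, stands in free energy in 251, is turned round in none and is too close to call in 15; this pair is one of those counted. For a further pair of this class, the estimate of the gap in free energy is the gap in electronic energy, to within 0.7 kcal/mol in eight cases of ten; a single barrier is another matter: its median move, 1.6 kcal/mol, is at least twice the gap's, 0.3 kcal/mol; none of these numbers says how accurate the harmonic treatment is. This pair's gap moves by 0.3 kcal/mol, within the allowance of 0.7 kcal/mol; the pair's order, called in electronic energy, comes too close to call in free energy.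

How often such an estimate holds was counted on some computed cases of the class; for further cases it may hold less often.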